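`c1ccc([N+:6](=[CH2:4])[O-:3])cc1.COB(OC)[C:7]#[CH:1]`

Two bonds have to be made here, C4-C1 and O3-C7, and none is drawn as broken: `c1ccc([N+:6](=[CH2:4])[O-:3])cc1.COB(OC)[C:7]#[CH:1]>>COB(OC)[C:7]1=[CH:1][CH2:4][N:6](c2ccccc2)[O:3]1`. Let us read the board from the left. The nitrone `[CH2:4]=[N+:6]([O-:3])c1ccccc1` has a phenyl group on N6, a methylene end at C4 and the formally negative oxygen O3, while N6 carries the formal positive charge. The alkyne `[CH:1]#[C:7]B(OC)OC` has a hydrogen on C1, and C7 is joined to a boron atom with two methoxy groups on it.

The step drawn here, read from left to right, is a 1,3-dipolar cycloaddition of a nitrone to an alkyne.

So each end of the three-atom unit C4, N6, O3 needs a partner: C4 takes C1 and O3 takes C7. On the right-hand side we have `COB(OC)[C:7]1=[CH:1][CH2:4][N:6](c2ccccc2)[O:3]1`, and tracing the atoms round gives a ring of five atoms: N6, O3, C7, C1, C4, with C7 still joined to boron and the phenyl group still on N6. In the same drawing C4-N6 drops to a single bond, and C1-C7 is drawn double where the left side has it triple.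

That is what the drawing gives us. What it leaves open we take up one question at a time, walking the path from the left. We fix our conventions on the board now: unless something else is named, barriers are counted from the complex of the two partners and given in electronic energy, in the gas phase, at B3LYP-D3(BJ)/def2-SVP. As for the bonds, the bond orders are of Wiberg's kind, in the IAO basis.

Where along the path does the transition state lie? The transition state lies at 31% of the stretch of the path in which the bonds change. We look at C4-C1 and O3-C7 at that point. 31% of the way along the stretch of the path in which the bonds change, the electronic energy at B3LYP-D3(BJ)/def2-SVP in the gas phase lies 10.4 kcal/mol above the complex of the two partners; C4-C1 measures 2.04 Å (bond order 0.43), O3-C7 measures 2.39 Å (0.21).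

How high is the saddle point? The calculation gives a barrier of 10.4 kcal/mol in electronic energy above the complex of the two partners at B3LYP-D3(BJ)/def2-SVP in the gas phase. Right beside it stands a barrier of 14.6 kcal/mol in electronic energy above the complex of the two partners at ωB97M-V/def2-TZVP//B3LYP-D3(BJ)/def2-SVP in the gas phase.

How far have C4-C1 and O3-C7 come at the transition state? The two forming bonds have made 30% of their change in bond order at the transition state, on average: by that measure (under 40% early, over 60% late) it is early; where it lies on the way, in per cent of the stretch, is another measure.

And do these two bonds change together or one after the other? Along the path O3-C7 lags behind C4-C1. We can place C4-C1 and O3-C7 on the stretch each by itself. C4-C1 is half changed at 35% of the stretch of the path in which the bonds change, and O3-C7 is half changed at 64% of that stretch. The path runs in one stage.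

We now read C4-C1 and O3-C7 once more, at a point beyond the saddle. 98% of the way along the stretch of the path in which the bonds change, the electronic energy at B3LYP-D3(BJ)/def2-SVP in the gas phase lies 24.7 kcal/mol below the complex of the two partners; C4-C1 measures 1.53 Å (bond order 0.99), O3-C7 measures 1.43 Å (0.96).

The path goes on beyond the point at 98% of that stretch: the energy there is still 14.3 kcal/mol above the minimum at the product end of the path. The calculation puts the whole step at a reaction energy that comes to -39.0 kcal/mol in electronic energy between the minima at the two ends of the path at B3LYP-D3(BJ)/def2-SVP in the gas phase.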